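Start from `[N:2]#[C:9][C@@H:1](O)C=O` as drawn. C1 is a stereocentre that carries four different things: a hydrogen, a hydroxyl group, an aldehyde group and the cyano group, which is attached through its carbon, C9. N2 is the outer end of that cyano group and has no bond to C1. In the product `[C-:9]#[N+:2][C@@H:1](O)C=O` the same two-atom unit is turned round: N2 now sits on C1 and bears a formal positive charge, while C9 is the free end with a formal negative charge. The hydroxyl and aldehyde groups are drawn unchanged on both sides.

The bookkeeping is short. C1-C9 breaks and C1-N2 forms, and the triple bond between C9 and N2 is drawn as a triple bond throughout. The labelled reaction is `O=C[C@H:1](O)[C:9]#[N:2]>>O=C[C@H:1](O)[N+:2]#[C-:9]`.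

What does it cost to swing the cyano group round on C1? And how far does the answer depend on the level at which the energy is evaluated? A word on conventions before any energy: the level is B3LYP-D3(BJ)/def2-SVP in the gas phase and the energies are given in electronic energy, unless something else is named; a barrier is counted from the minimum at the reactant end of the path.

For the climb to the saddle point, on the geometries optimised at B3LYP-D3(BJ)/def2-SVP, the saddle point's and those of the minima on both sides, the barrier in electronic energy above the minimum at the reactant end of the path in the gas phase comes to 50.9 kcal/mol at B3LYP-D3(BJ)/def2-SVP, 51.5 kcal/mol at B3LYP/def2-SVP, 49.7 kcal/mol at M06-2X/def2-TZVP and 48.5 kcal/mol at ωB97M-V/def2-TZVP.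

The energy difference between the nitrile and the isonitrile is the next thing to ask about. The geometry's own level yields a reaction energy of 16.6 kcal/mol in electronic energy between the minima at the two ends of the path at B3LYP-D3(BJ)/def2-SVP in the gas phase. Leaving out the dispersion term, one finds a reaction energy of 16.8 kcal/mol in electronic energy between the minima at the two ends of the path at B3LYP/def2-SVP//B3LYP-D3(BJ)/def2-SVP in the gas phase. Next comes a reaction energy of 16.2 kcal/mol in electronic energy between the minima at the two ends of the path at M06-2X/def2-TZVP//B3LYP-D3(BJ)/def2-SVP in the gas phase. The fourth value is a reaction energy of 16.5 kcal/mol in electronic energy between the minima at the two ends of the path at ωB97M-V/def2-TZVP//B3LYP-D3(BJ)/def2-SVP in the gas phase.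

Now the differences in the barrier, level by level in the same order. Set against B3LYP-D3(BJ)/def2-SVP, B3LYP/def2-SVP//B3LYP-D3(BJ)/def2-SVP moves the barrier, counted from the minimum at the reactant end of the path, by 0.6 kcal/mol, which counts as about the same, both in electronic energy in the gas phase. Set against B3LYP-D3(BJ)/def2-SVP, M06-2X/def2-TZVP//B3LYP-D3(BJ)/def2-SVP lowers the barrier, counted from the minimum at the reactant end of the path, by 1.2 kcal/mol, both in electronic energy in the gas phase. Set against B3LYP-D3(BJ)/def2-SVP, ωB97M-V/def2-TZVP//B3LYP-D3(BJ)/def2-SVP lowers the barrier, counted from the minimum at the reactant end of the path, by 2.4 kcal/mol, both in electronic energy in the gas phase.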